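`Fc1c(F)c(F)c([C:9]([CH:8]=[C:3]=[O:10])=[O:4])c(F)c1F.CO[C:2]#[CH:7]`

What happens to the barrier of this ring-forming step when the group on C9 is changed from pentafluorophenyl to 3-furyl, and what changes with it at the transition state?

The pentafluorophenyl member runs as `Fc1c(F)c(F)c([C:9]([CH:8]=[C:3]=[O:10])=[O:4])c(F)c1F.CO[C:2]#[CH:7]>>CO[c:2]1[o:4][c:9](-c2c(F)c(F)c(F)c(F)c2F)[cH:8][c:3](=[O:10])[cH:7]1`, and the 3-furyl member runs as `c1cc([C:9]([CH:8]=[C:3]=[O:10])=[O:4])co1.CO[C:2]#[CH:7]>>CO[c:2]1[o:4][c:9](-c2ccoc2)[cH:8][c:3](=[O:10])[cH:7]1`. In both reactions the triple bond of the same methoxy partner meets the two ends of a short chain of atoms. O4 bonds to C2, the carbon that carries the methoxy group, and C3, the carbon that holds O10, bonds to C7, the terminal carbon of the triple bond. Two bonds form, O4-C2 and C3-C7, and a ring closes through C9 and C8.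

Nothing else differs between the two reactions. The varied group stands on C9, an atom that gains no new partner. C9 is bonded directly to O4, and it lies two bonds from C3 by way of C8. The group's own ring has no atom among those that gain a new bond. Does a change at this position reach the barrier at all? Does it reach the two forming bonds?

Unless something else is named, an energy here is an electronic energy at ωB97M-V/def2-TZVP on geometries from B3LYP-D3(BJ)/def2-SVP in the gas phase, and a barrier is counted from the separated molecules. In the calculation, from the pentafluorophenyl member to the 3-furyl member the barrier in electronic energy above the separated molecules at ωB97M-V/def2-TZVP//B3LYP-D3(BJ)/def2-SVP in the gas phase goes up by 2.4 kcal/mol, from 7.7 kcal/mol to 10.1 kcal/mol.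

Bond orders are Wiberg bond orders in the IAO basis and charges are IAO charges, at B3LYP-D3(BJ)/def2-SVP. Which of the two new bonds has come further in each member? What charge sits on O4, the reacting atom beside the varied group? Where does the step end?

As for the position on the path, the transition state is early in both members. The bond to ask about next is O4-C2, with O4 bonded directly to C9. Its partner for comparison is C3-C7: at the transition state of the pentafluorophenyl member, O4-C2 is less advanced than C3-C7. At the transition state of the 3-furyl member, C3-C7 is further along than O4-C2. Turning to O4 itself, the charge on O4 at the transition state of the 3-furyl member, -0.51 e, is more negative than that at the transition state of the pentafluorophenyl member, -0.47 e. Of the remaining quantities, the two members are about the same in the mean share of their change in bond order that the two forming bonds have made, the charge on C3, the charge on C2, the charge on C7 and the synchronicity, all at the transition state.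

For the whole step, the calculation finds that the reaction energy in electronic energy between the separate, relaxed molecules of the two sides at ωB97M-V/def2-TZVP//B3LYP-D3(BJ)/def2-SVP in the gas phase for the pentafluorophenyl member, -71.3 kcal/mol, and that for the 3-furyl member, -71.2 kcal/mol, are about the same. Taken at the geometry's own level, the barrier in electronic energy above the separated molecules at B3LYP-D3(BJ)/def2-SVP in the gas phase for the pentafluorophenyl member, 1.2 kcal/mol, is lower than that for the 3-furyl member, 2.8 kcal/mol.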